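`[Pd+:1](<-[P:2](C)(C(C)(C)C)C(C)(C)C)(<-[OH:4][B-:3]1([c:5]2ccc(F)cc2)OCCO1)[c:6]1nc(nc2n(CCCC)nc(-c3ccc4oc(N)nc4c3)c12)N`

A: Aryl groups first: a fluorophenyl group sits on boron through C5, and a fused pyrimidine and pyrazole ring system sits on palladium through C6.

B: Here is the whole step: `[Pd+:1](<-[P:2](C)(C(C)(C)C)C(C)(C)C)(<-[OH:4][B-:3]1([c:5]2ccc(F)cc2)OCCO1)[c:6]1nc(nc2n(CCCC)nc(-c3ccc4oc(N)nc4c3)c12)N>>[Pd:1](<-[P:2](C)(C(C)(C)C)C(C)(C)C)([c:5]1ccc(F)cc1)([c:6]1c2c(nn(c2nc(N)n1)CCCC)-c1cc2c(cc1)oc(n2)N)<-[OH:4][B:3]1OCCO1`

A: In kind, the step is a transmetalation from boron to palladium.

B: Palladium also holds P2 and O4, and each of them gives both electrons to the metal. What carries P2?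

A: P2 belongs to di-tert-butylmethylphosphine.

B: And O4 is a hydroxyl group on boron, which also holds the oxygens of an ethylene glycol ring.

A: Structures and energies were obtained with a neural network potential named OrbMol v2.

B: The fused system also carries an amino group, a butyl chain on the pyrazole nitrogen, and an aminobenzoxazole group. Which group moves?

A: C5 leaves B3 for Pd1.

B: Does the drawing give every contact at C5?

A: The drawing leaves it out, but C5 bridges B3 and Pd1 from the start. At the end of the drawing O4 still links Pd1 and B3.

B: The potential aims to copy ωB97M-V in def2-TZVPD.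

A: What stretch of the cycle do we have?

B: Only this step of the coupling was computed, starting from the bound boronate.

A: How does the shape run along the path? Start with the bond that forms.

B: At the top of the barrier Pd1-C5 measures 2.15 Å; it is 2.35 Å in the starting form and 2.05 Å in the final form.

A: And the bond that breaks?

B: In the starting form C5-B3 is 1.64 Å, at the top of the barrier 2.00 Å. The angle Pd1-C5-B3 is 88° in the starting form and 76° at the top of the barrier.

A: What happens at boron itself?

B: The sum of the three oxygen-boron-oxygen angles at B3 is 325° in the starting form, 341° at the top of the barrier and 360° in the final form. In the starting form B3-O4 is 1.56 Å, at the top of the barrier 1.46 Å, in the final form 1.39 Å.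

A: Does O4 keep its hold on the metal?

B: Pd1-O4 moves from 2.14 Å in the starting form to 2.17 Å at the top of the barrier.

A: Does the fused aryl group stay in place on palladium?

B: In the starting form Pd1-C6 is 1.94 Å, at the top of the barrier 1.95 Å, in the final form 1.94 Å.

A: How are the groups arranged around the metal during the transfer?

B: At the top of the barrier C5 stands opposite P2, and O4 opposite C6.

A: Now the energies. What is the scale?

B: Gas-phase electronic energy is meant, counted from the starting form.

A: The path crosses a saddle point 10.3 kcal/mol above the start.

B: The path began from a single initial conformer.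

A: Where does the step finish?

B: The step ends 2.3 kcal/mol below its start. The final form faces a barrier of 12.6 kcal/mol for the way back.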